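From `C[C:2]1=[C:1](c2ccc(Br)cc2)[CH2:10][CH:7]=[CH:6][CH2:3]1>>C[c:2]1[c:1](-c2ccc(Br)cc2)[cH:10][cH:7][cH:6][cH:3]1.[H][H]`: H10-H3 has to be made, H10-C10 and C3-H3 have to be broken. As drawn, from left to right, this step is a loss of dihydrogen from a cyclohexa-1,4-diene to an arene.

The reactant is `C[C:2]1=[C:1](c2ccc(Br)cc2)[CH2:10][CH:7]=[CH:6][CH2:3]1`, a six-membered carbon ring. Going round it from the aryl-bearing carbon, the atoms are C1, C2, C3, C6, C7, C10, and then back to C1. The two ring double bonds are C1-C2 and C6-C7. The two saturated ring carbons lie between them: C3 is bonded to C2 and C6, and C10 is bonded to C1 and C7. Each of these two carbons carries two hydrogens, and one of each pair is named here after its carbon: H3 on C3, H10 on C10. C3 and C10 are three ring bonds apart along either path round the ring.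

The double bond C1-C2 is the substituted one. C2 bears a methyl group, and C1 bears a phenyl ring with bromine para to its bond to C1. C6 and C7 each bear one hydrogen. No bond inside the methyl group or the bromophenyl group is on the list of changes, and neither is the bond from either group to the ring.

Each of C3 and C10 gives up one hydrogen and keeps the other. All six ring bonds take part: C10-C1, C10-C7, C2-C3 and C3-C6 gain double-bond character, while C1-C2 and C6-C7 lose it.

What is new on the product side is the arene ring of `C[c:2]1[cH:3][cH:6][cH:7][cH:10][c:1]1-c1ccc(Br)cc1`, with one hydrogen each on C3 and C10, the methyl group ortho to the bromophenyl group, and the separate molecule `[H][H]`, held by the new H10-H3 bond.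

Both barriers count from the reactant at its lowest located minimum, at B3LYP-D3(BJ)/def2-SVP in the gas phase, with geometries and harmonic frequencies of that level; in this class one molecule passes through the saddle point. Zero-point energy is what a molecule's vibrations keep at absolute zero; a barrier takes in its change from starting point to saddle point. The barrier goes from 45.2 kcal/mol in electronic energy to 40.8 kcal/mol with zero-point energy: by -4.4 kcal/mol. 74 reactions of the class are counted: their median correction is -4.6 kcal/mol, and four of five run from -5.0 kcal/mol to -4.4 kcal/mol. For a further reaction of the class: its electronic barrier less 4.6 kcal/mol, margin 0.4 kcal/mol: enough in at least four of five counted reactions. What the median correction gives here, 40.6 kcal/mol, misses the computed 40.8 kcal/mol by 0.2 kcal/mol: inside the margin.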